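The forecaster could see the structures of the ring and its products, the bonds that change, the level and the medium, and it could see no number from any calculation. The step as drawn is `CCC[C:8]1=[CH:3][CH2:4][O:7][S@@:5](=O)[CH2:2]1>>CCC[C:8]([CH:3]=[CH2:4])=[CH2:2].O=[S:5]=[O:7]`. Read around the ring, the reactant joins C8, C3, C4, O7, S5 and C2 into a six-membered ring. A double bond links C8 and C3, a propyl group sits on C8, and S5 carries a further oxygen outside the ring. On the right stand an open chain with two double bonds, the propyl group still on C8, and sulfur dioxide, which contains S5, O7 and that further oxygen. The step drawn here, read from left to right, is a retro-hetero-Diels-Alder loss of sulfur dioxide from a sultine to a diene. In the drawing, C2-S5 and C4-O7 break. C2-C8 and C3-C4 rise to double bonds, C8-C3 drops to a single bond, and O7-S5 rises to a double bond.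

Six electrons would move in a cycle, so the forecaster expected a single pericyclic step with no intermediate. The forecaster judged the carbon-sulfur bond to be long and weak from the outset, and it judged the carbon-oxygen bond to be shorter and stronger. It reasoned that sulfur should shed its carbon readily while its oxygen acquired double-bond character. The forecaster expected the carbon-sulfur bond to reach the greater stretch at the transition state, while the carbon-oxygen bond should stay the shorter of the two. It attached a figure to each of these distances. The forecaster thought that rings of this type should revert to diene and sulfur dioxide on mild warming. It reasoned from this to a figure for the barrier in enthalpy. The forecaster assumed that the fragmentation would be roughly thermoneutral in enthalpy. It concluded that the transition state should be central, neither very early nor very late.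

The computed saddle point belongs to the endo path, and its reacting atoms form a ring of six atoms. The distances are the natural place to begin. The calculation starts from C2-S5 measuring 1.85 Å at the reactant end of the path and reaches C2-S5 measuring 2.21 Å at the transition state. The forecast of 2.40 Å for C2-S5 was 0.19 Å too long. On the oxygen side of the ring, the optimised structures have C4-O7 measuring 1.43 Å at the reactant end of the path and C4-O7 measuring 2.00 Å at the transition state. The forecast of 2.10 Å for C4-O7 was 0.10 Å too long, which counts as a hit. C4-O7 stays the shorter bond, as forecast, but it lengthens more than C2-S5, so in that sense the guess of a greater carbon-sulfur stretch did not hold.

Distances alone leave open how much of each bond remains. By bond order is meant the Wiberg bond order in the IAO basis, by charge the IAO charge, at B3LYP-D3(BJ)/def2-SVP. For the two bonds that break, the calculation assigns C2-S5 with a bond order of 0.45 at the transition state and C4-O7 with a bond order of 0.38. Around the remainder of the ring, the same structure carries C2-C8 with a bond order of 1.33 and C3-C4 with a bond order of 1.45. Beside these stand C8-C3 with a bond order of 1.40 and O7-S5 with a bond order of 1.10. Set against the two ends of the path, C2-S5 has covered 50% of the way to its product bond order, and C4-O7 has covered 61% of the way to its product bond order. The two breaking bonds have made 56% of their change in bond order on average, and the computed structure has a synchronicity of 0.90 at the transition state. The blind forecast that the transition state would be central holds: the saddle point is central. Along the path the bonds change in one stage.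

The sulfur and oxygen atoms of the ring can be followed through their charges. The computed reactant has O7 with a charge of -0.56 e at the reactant end of the path and S5 with a charge of 1.25 e. The saddle point has O7 with a charge of -0.70 e at the transition state and S5 with a charge of 1.27 e.

What remains is the energy of the step. Energies are given in enthalpy at ωB97M-V/def2-TZVP//B3LYP-D3(BJ)/def2-SVP in the gas phase, unless something else is named, and a barrier is counted from the minimum at the reactant end of the path. The balance between the ring and its two fragments comes out as a reaction energy in enthalpy between the minima at the two ends of the path at ωB97M-V/def2-TZVP//B3LYP-D3(BJ)/def2-SVP in the gas phase that comes to 5.1 kcal/mol. The effect of a surrounding medium enters next. Going from the gas phase to the SMD (solvation model based on density) continuum model of acetonitrile at B3LYP-D3(BJ)/def2-SVP, in electronic energy, moves the barrier, counted from the reactant at its lowest located minimum, by 0.1 kcal/mol, which counts as about the same. Going from the gas phase to the SMD (solvation model based on density) continuum model of toluene at B3LYP-D3(BJ)/def2-SVP, in electronic energy, moves the barrier, counted from the reactant at its lowest located minimum, by 0.3 kcal/mol, which counts as about the same. For the height of the climb itself, keeping the structures of the saddle point and of the minima on both sides as B3LYP-D3(BJ)/def2-SVP gave them, the barrier in enthalpy above the minimum at the reactant end of the path in the gas phase is 17.3 kcal/mol at B3LYP-D3(BJ)/def2-SVP, 17.4 kcal/mol at B3LYP/6-31G(d), 22.1 kcal/mol at ωB97X-D/6-311+G(d,p), 25.1 kcal/mol at ωB97X-D/def2-SVP and 21.3 kcal/mol at ωB97M-V/def2-TZVP. The blind forecast of 21.0 kcal/mol for the barrier in enthalpy above the minimum at the reactant end of the path at ωB97M-V/def2-TZVP//B3LYP-D3(BJ)/def2-SVP in the gas phase was 0.3 kcal/mol too low, which counts as a hit.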